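The reactant `C[C:7]([O:8][C@H:5](c1ccccc1)[CH:6]=[CH2:1])=[CH2:3]` is an ether in which O8 links two unsaturated pieces. On one side O8 is bonded to C7, which bears a methyl group and is doubly bonded to the methylene end C3. On the other side O8 is bonded to C5, which bears a phenyl ring and a vinyl group made of C6 and the methylene end C1.

Which bonds must change to reach `C[C:7](=[O:8])[CH2:3][CH2:1]/[CH:6]=[CH:5]/c1ccccc1`? The bond C3-C1 forms and the bond O8-C5 breaks. Around them, C7-O8 rises to a double bond and C5-C6 rises to a double bond, while C3-C7 drops to a single bond and C6-C1 drops to a single bond. The product is a methyl ketone, and its alkene carbon C5 still bears the phenyl ring. The reacting atoms form a ring of six atoms at the transition state, and its shape is a boat.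

What would one expect from the structures alone? The forecaster reasoned that both bond changes pass through one cyclic saddle point, so that the path should have no intermediate. It thought that the boat arrangement would cost energy against the staggered alternative. The forecaster argued that the phenyl group on C5 should ease the loosening of the carbon-oxygen bond, and it expected the ketone and the styrene-type double bond to make the step release energy. From this balance the forecaster inferred its value for the barrier. It reasoned that the phenyl group and the oxygen lone pairs should let the rupture at oxygen run in front of the carbon-carbon bond formation. The forecaster thought that the energy release would pull the saddle point toward the reactant side, but it expected the boat and the uneven bond changes to push it back to the middle.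

Two conventions are needed for the path. For what follows, energies are given in electronic energy at B3LYP-D3(BJ)/def2-SVP in the gas phase, unless something else is named, and a barrier is counted from the minimum at the reactant end of the path. Also, by bond order is meant the Wiberg bond order in the IAO basis.

Where do the two methylene ends and the ether bond stand at the start of the stretch? 2% into the stretch of the path in which the bonds change, the electronic energy at B3LYP-D3(BJ)/def2-SVP in the gas phase stands at 14.1 kcal/mol above the minimum at the reactant end of the path; C3-C1 is 2.96 Å long (bond order 0.02), O8-C5 is 1.49 Å long (0.85).

The next place to look is the top of the profile, again at the distance between the methylene ends and at the ether bond. 40% into that stretch the energy stands at 25.0 kcal/mol; C3-C1 is 2.60 Å long (bond order 0.21), O8-C5 is 1.99 Å long (0.37).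

How many stages does the path have? The blind forecast that the path would run in one stage holds: the path runs in one stage.

Where on the path does the saddle point lie? The transition state comes at 40% of the stretch of the path in which the bonds change. By the progress of the bonds, the blind forecast that the transition state would be central holds: judged by how far the bond changes have come, the transition state is central.

Do the two bonds change side by side? Turning to the sequence: the forecast that O8-C5 would change before C3-C1 along the path holds: along the path C3-C1 lags behind O8-C5.

How high is the climb? The optimised structures yield a barrier in electronic energy above the minimum at the reactant end of the path at B3LYP-D3(BJ)/def2-SVP in the gas phase that comes to 25.0 kcal/mol. A single-point energy on the same geometries leads to a barrier in electronic energy above the minimum at the reactant end of the path at ωB97M-V/def2-TZVP//B3LYP-D3(BJ)/def2-SVP in the gas phase that comes to 32.4 kcal/mol. As for the height, the blind forecast of 29.0 kcal/mol for the barrier in electronic energy above the minimum at the reactant end of the path at B3LYP-D3(BJ)/def2-SVP in the gas phase was 4.0 kcal/mol too high.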